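In `CC(C)/[CH:2]=[S+:7]/[O-:4].C1COC([C:3]#[CH:6])O1>>CC(C)[C@@H:2]1[S:7][O:4][CH:6]=[C:3]1C1OCCO1` two new bonds have to form, C2-C3 and O4-C6. None has to be broken outright, as the structures are drawn. C2 carries the isopropyl group and stands double-bonded to S7 in `CC(C)/[CH:2]=[S+:7]/[O-:4]`, where O4 sits on S7. O4 bears the negative formal charge and S7 the positive one. C2-S7 drops to a single bond. In `[CH:6]#[C:3]C1OCCO1`, C3 bears the dioxolane ring and C6 is the terminal carbon with its hydrogen, and these two atoms are joined by a triple bond that appears as a double bond in `CC(C)[C@@H:2]1[S:7][O:4][CH:6]=[C:3]1C1OCCO1`. The atoms C2, S7, O4, C6 and C3 make up a ring of five atoms in that product, with the isopropyl group on C2 and the dioxolane ring on C3.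

The step drawn here, read from left to right, is a 1,3-dipolar cycloaddition of a sulfine (a thiocarbonyl oxide) to an alkyne.

The structures say which atoms are involved and leave the height of the path open. How high does the saddle point stand above the complex in which the two partners meet? Does that figure stay put when the same geometries are taken to other levels? And what becomes of it once a continuum surrounds the molecules?

A height means something only with its terms stated, and here energies are given in electronic energy at ωB97M-V/def2-TZVP//B3LYP-D3(BJ)/def2-SVP in the gas phase, unless something else is named, and a barrier is counted from the complex of the two partners. On those terms the saddle point of this step carries a 24.4 kcal/mol barrier in electronic energy above the complex of the two partners at ωB97M-V/def2-TZVP//B3LYP-D3(BJ)/def2-SVP in the gas phase.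

That is one number for one saddle point, and the same saddle point can be quoted in others. Now the method alone is exchanged: on the geometries optimised at B3LYP-D3(BJ)/def2-SVP, the saddle point's and those of the minima on both sides, the barrier in electronic energy above the complex of the two partners in the gas phase comes to 17.0 kcal/mol at B3LYP-D3(BJ)/def2-SVP, 19.8 kcal/mol at B3LYP/6-31G(d), 22.1 kcal/mol at ωB97X-D/6-311+G(d,p), 20.5 kcal/mol at ωB97X-D/def2-SVP and 24.4 kcal/mol at ωB97M-V/def2-TZVP.

Each of these figures can also be read against the level at which the geometries themselves were optimised. Against that reference, in electronic energy in the gas phase, the change from B3LYP-D3(BJ)/def2-SVP to B3LYP/6-31G(d)//B3LYP-D3(BJ)/def2-SVP raises the barrier, counted from the complex of the two partners, by 2.8 kcal/mol. Likewise, in electronic energy in the gas phase, the change from B3LYP-D3(BJ)/def2-SVP to ωB97X-D/def2-SVP//B3LYP-D3(BJ)/def2-SVP raises the barrier, counted from the complex of the two partners, by 3.5 kcal/mol. For the remaining pair, in electronic energy in the gas phase, the change from B3LYP-D3(BJ)/def2-SVP to ωB97X-D/6-311+G(d,p)//B3LYP-D3(BJ)/def2-SVP raises the barrier, counted from the complex of the two partners, by 5.1 kcal/mol.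

The last variation keeps the level of the geometries and puts a continuum around the molecules. Two continuum models stand for each of two solvents. For the first solvent, going from the gas phase to a conductor-like polarizable continuum model of acetonitrile at B3LYP-D3(BJ)/def2-SVP, in electronic energy, raises the barrier, counted from the complex of the two partners, by 1.1 kcal/mol. With its second model, going from the gas phase to the SMD (solvation model based on density) continuum model of acetonitrile at B3LYP-D3(BJ)/def2-SVP, in electronic energy, moves the barrier, counted from the complex of the two partners, by 0.7 kcal/mol, which counts as about the same. The other solvent comes next, and going from the gas phase to a conductor-like polarizable continuum model of toluene at B3LYP-D3(BJ)/def2-SVP, in electronic energy, moves the barrier, counted from the complex of the two partners, by 0.6 kcal/mol, which counts as about the same. Finally, going from the gas phase to the SMD (solvation model based on density) continuum model of toluene at B3LYP-D3(BJ)/def2-SVP, in electronic energy, moves the barrier, counted from the complex of the two partners, by 0.2 kcal/mol, which counts as about the same.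

What remains is where the path ends, at the ring of five atoms.

The step shows a -61.3 kcal/mol reaction energy in electronic energy between the minima at the two ends of the path at B3LYP-D3(BJ)/def2-SVP in the gas phase.

The same step has a -51.4 kcal/mol reaction energy in electronic energy between the minima at the two ends of the path at ωB97M-V/def2-TZVP//B3LYP-D3(BJ)/def2-SVP in the gas phase.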